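In `Cc1ccc(-c2cc[c:3](-[c:2]3[n:8][o:7][c:4](=O)[o:9]3)s2)cc1`, C3 is a carbon of a thiophene ring, bonded to the ring sulfur, and the other carbon next to that sulfur bears a tolyl group. C3 is also attached to C2 of a five-membered ring whose atoms run C2, N8, O7, C4, O9 and back to C2. That ring holds a nitrogen-oxygen bond, N8-O7, and C4 bears a carbonyl oxygen beside its two ring oxygens.

The step as drawn is `Cc1ccc(-c2cc[c:3](-[c:2]3[n:8][o:7][c:4](=O)[o:9]3)s2)cc1>>Cc1ccc(-c2cc[c:3]([N:8]=[C:2]=[O:9])s2)cc1.O=[C:4]=[O:7]`. As drawn, from left to right, this step is a loss of carbon dioxide from a dioxazolone to an isocyanate (the Lossen type). Read from the two sides of the arrow, C3-N8 forms, and C3-C2, N8-O7 and C4-O9 break. The thiophene carbon C3 ends up bonded to N8 in place of C2. C2-O9 rises to a double bond in the isocyanate, and O7-C4 rises to a double bond in carbon dioxide.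

The saddle point and the minima on both sides were optimised at B3LYP-D3(BJ)/def2-SVP, and every other level below is a single point on those structures. How high is the barrier of this step, and how far does the number differ from level to level? The level is B3LYP-D3(BJ)/def2-SVP in the gas phase, the energies are given in electronic energy and a barrier is counted from the minimum at the reactant end of the path, unless something else is named.

The first single point brings in another functional and another basis set: set against B3LYP-D3(BJ)/def2-SVP, M06-2X/6-31G(d)//B3LYP-D3(BJ)/def2-SVP raises the barrier, counted from the minimum at the reactant end of the path, by 11.0 kcal/mol; both barriers are in electronic energy in the gas phase. The next level keeps the basis set of the optimisation and changes the functional: set against B3LYP-D3(BJ)/def2-SVP, ωB97X-D/def2-SVP//B3LYP-D3(BJ)/def2-SVP raises the barrier, counted from the minimum at the reactant end of the path, by 8.1 kcal/mol; both barriers are in electronic energy in the gas phase. That functional stays for the next level, which changes the basis set: set against B3LYP-D3(BJ)/def2-SVP, ωB97X-D/def2-TZVP//B3LYP-D3(BJ)/def2-SVP raises the barrier, counted from the minimum at the reactant end of the path, by 4.9 kcal/mol; both barriers are in electronic energy in the gas phase. One further basis set with the same functional closes the series: set against B3LYP-D3(BJ)/def2-SVP, ωB97X-D/6-311+G(d,p)//B3LYP-D3(BJ)/def2-SVP raises the barrier, counted from the minimum at the reactant end of the path, by 1.8 kcal/mol; both barriers are in electronic energy in the gas phase.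

Now the barriers themselves. The passage from the dioxazolone to the isocyanate and carbon dioxide has a barrier that comes to 39.4 kcal/mol in electronic energy above the minimum at the reactant end of the path at B3LYP-D3(BJ)/def2-SVP in the gas phase. The first single point assigns this passage a barrier that comes to 50.4 kcal/mol in electronic energy above the minimum at the reactant end of the path at M06-2X/6-31G(d)//B3LYP-D3(BJ)/def2-SVP in the gas phase. The second brings a barrier that comes to 47.5 kcal/mol in electronic energy above the minimum at the reactant end of the path at ωB97X-D/def2-SVP//B3LYP-D3(BJ)/def2-SVP in the gas phase. The third brings a barrier that comes to 44.3 kcal/mol in electronic energy above the minimum at the reactant end of the path at ωB97X-D/def2-TZVP//B3LYP-D3(BJ)/def2-SVP in the gas phase. The fourth brings a barrier that comes to 41.2 kcal/mol in electronic energy above the minimum at the reactant end of the path at ωB97X-D/6-311+G(d,p)//B3LYP-D3(BJ)/def2-SVP in the gas phase.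

What separates the two ends of the path? The level of the optimisation assigns the step a reaction energy of -43.4 kcal/mol in electronic energy between the minima at the two ends of the path at B3LYP-D3(BJ)/def2-SVP in the gas phase. In the same order of single points, the step has a reaction energy of -34.2 kcal/mol in electronic energy between the minima at the two ends of the path at M06-2X/6-31G(d)//B3LYP-D3(BJ)/def2-SVP in the gas phase. Next comes a reaction energy of -40.9 kcal/mol in electronic energy between the minima at the two ends of the path at ωB97X-D/def2-SVP//B3LYP-D3(BJ)/def2-SVP in the gas phase. The third single point brings a reaction energy of -41.5 kcal/mol in electronic energy between the minima at the two ends of the path at ωB97X-D/def2-TZVP//B3LYP-D3(BJ)/def2-SVP in the gas phase. The fourth brings a reaction energy of -44.1 kcal/mol in electronic energy between the minima at the two ends of the path at ωB97X-D/6-311+G(d,p)//B3LYP-D3(BJ)/def2-SVP in the gas phase.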